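Can you walk me through what happens when this borane meets this alkyne, starting from the structures?

Gladly, and we begin with what the drawing alone tells us. The step as drawn is `FC[C:9]#[CH:1].C1CO[BH:8]O1>>FC[C:9](=[CH2:1])[B:8]1OCCO1`. On the left stands a three-carbon chain with a triple bond at one end and a fluorine at the other. The carbon at the open end of the triple bond is C1, and it carries one hydrogen of its own. Its neighbour C9 carries no hydrogen; the other group on C9 is a methylene group bearing the fluorine. So the two alkyne carbons carry different groups. The second molecule is a five-membered ring of one boron, two oxygens and two carbons. Its boron, B8, is bonded to both ring oxygens and carries the single hydrogen H8.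

The step drawn here, read from left to right, is a hydroboration of an alkyne by a free monomeric borane, boron and hydrogen adding to one side over four centres.

Compare the two sides of the arrow and the changes can be named. On the right, B8 is bonded to C9, and the former H8 stands on C1. C9-B8 is a new bond, C1-H8 is a new bond, and B8-H8 is lost. Two bonds form and one breaks. C9 and C1, joined by a triple bond on the left, are joined by a double bond on the right. The boron ring and the fluorine-bearing methylene group are drawn unchanged. The four atoms to watch are C9, C1, B8 and H8.

To follow the path we need two conventions. Unless something else is named, an energy here is an electronic energy at B3LYP-D3(BJ)/def2-SVP in the gas phase and a barrier is counted from the complex of the two partners. Bond orders are Wiberg bond orders in the IAO basis. The path runs in one stage. Let us walk along it from the reactant end, with our eyes on C9, C1, B8 and H8. At 4% of the stretch of the path in which the bonds change, the electronic energy at B3LYP-D3(BJ)/def2-SVP in the gas phase is 20.6 kcal/mol above the complex of the two partners, with C9-B8 at 2.35 Å (bond order 0.14), C1-H8 at 2.29 Å (0.00), B8-H8 at 1.20 Å (0.92).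

Where on this stretch does the transition state lie? The transition state lies at 48% of the stretch of the path in which the bonds change. And how high is it? Here the calculation gives a 35.6 kcal/mol barrier at B3LYP-D3(BJ)/def2-SVP in the gas phase, in electronic energy, above the complex of the two partners. Next to it stands a 36.8 kcal/mol barrier at ωB97M-V/def2-TZVP//B3LYP-D3(BJ)/def2-SVP in the gas phase, in electronic energy, above the complex of the two partners. Is this transition state early or late? At the transition state the three forming and breaking bonds stand, on average, at 34% of their change in bond order; under 40% counts as early and over 60% as late, so it is early; the per cent of the stretch measures something else, the place on the way.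

Now read C9-B8, C1-H8 and B8-H8 once again, at the next point. At 50% of the stretch of the path in which the bonds change, the electronic energy at B3LYP-D3(BJ)/def2-SVP in the gas phase is 35.6 kcal/mol above the complex of the two partners, with C9-B8 at 1.76 Å (bond order 0.51), C1-H8 at 1.65 Å (0.20), B8-H8 at 1.28 Å (0.63). The path goes on beyond the point at 50% of that stretch: the energy there is still 85.9 kcal/mol above the minimum at the product end of the path. The step as a whole has a reaction energy of -50.3 kcal/mol at B3LYP-D3(BJ)/def2-SVP in the gas phase, in electronic energy, between the minima at the two ends of the path.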